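As drawn, `CO/[CH:7]=[CH:5]\[CH:2]=[CH2:4].FC(F)[CH:1]=[O:6]>>CO[C@@H:7]1[CH:5]=[CH:2][CH2:4][O:6][C@H:1]1C(F)F` places a methoxy group on C7, a terminus of the diene, and a difluoromethyl group on C1, the carbonyl carbon of the aldehyde `[O:6]=[CH:1]C(F)F`. The second member, the chloro diene `[CH2:4]=[CH:2]/[CH:5]=[CH:7]\Cl`, meets the same aldehyde and carries chlorine on C7 in place of the methoxy group. The change sits directly on an atom that gains a bond: C7-C1 forms, and C4-O6 forms between the other end of the diene and the carbonyl oxygen. Along the way C1-O6 drops to a single bond, C7-C5 and C2-C4 drop to single bonds, and C5-C2 rises to a double bond, which gives the six-membered rings of `CO[C@@H]1C=CCO[C@H]1C(F)F` and `FC(F)[C@@H]1OCC=C[C@H]1Cl`.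

From these structures the forecaster reasoned that the two fluorine atoms would pull electron density from the carbonyl and leave C1 strongly electrophilic. It reasoned that the diene would donate and the carbonyl would accept, and that whatever raised the electron density of the diene should lower the barrier. Methoxy on C7 was thought to be a strong donor through its oxygen lone pair. The forecaster expected that donation to help the bond from C7 to C1 form, mistaking C7 for the nucleophilic end, which in this methoxy diene is the far terminus, C4. Chlorine should be a much weaker donor and should withdraw inductively, and the forecaster judged the chloro diene to be a poorer partner for the carbonyl. The forecaster concluded that the methoxy member would have the lower barrier, and it guessed a size for the gap.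

Unless something else is named, barriers are counted from the separated molecules and given in electronic energy, in the gas phase, at ωB97M-V/def2-TZVP//B3LYP-D3(BJ)/def2-SVP. The blind forecast that the methoxy member would have the lower barrier holds: the barrier in electronic energy above the separated molecules at ωB97M-V/def2-TZVP//B3LYP-D3(BJ)/def2-SVP in the gas phase for the methoxy member, 23.2 kcal/mol, is lower than that for the chloro member, 25.4 kcal/mol. As to the size, the blind forecast of 5.0 kcal/mol for the gap by which the methoxy member would lie below the other, both barriers taken in electronic energy above the separated molecules at ωB97M-V/def2-TZVP//B3LYP-D3(BJ)/def2-SVP in the gas phase, came out 2.8 kcal/mol too large. With chlorine in place of methoxy on C7, the barrier in electronic energy above the separated molecules at ωB97M-V/def2-TZVP//B3LYP-D3(BJ)/def2-SVP in the gas phase of the chloro member lies 2.2 kcal/mol above that of the methoxy member.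

By bond order is meant the Wiberg bond order in the IAO basis, by charge the IAO charge, at B3LYP-D3(BJ)/def2-SVP. The varied group stands on C7, the atom to look at next. At the two saddle points, the charge on C7 at the transition state of the chloro member, -0.16 e, is more negative than that at the transition state of the methoxy member, 0.06 e. For C1 the calculation finds a charge of 0.11 e on C1 at the transition state of the methoxy member and a charge of 0.13 e on C1 at the transition state of the chloro member. Across the two forming bonds and the atoms C4 and O6, the two members are about the same in the share of its change in bond order that C7-C1 has made, the share of its change in bond order that C4-O6 has made, the charge on C4 and the charge on O6, all at the transition state. The step ends in the ring products, and the reaction energy in electronic energy between the separate, relaxed molecules of the two sides at ωB97M-V/def2-TZVP//B3LYP-D3(BJ)/def2-SVP in the gas phase for the methoxy member, -28.7 kcal/mol, is higher than that for the chloro member, -31.5 kcal/mol. One other pair of barriers closes the account: the barrier in electronic energy above the separated molecules at B3LYP-D3(BJ)/def2-SVP in the gas phase for the methoxy member, 17.4 kcal/mol, and that for the chloro member, 18.3 kcal/mol, are about the same.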